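Which groups sit on or next to the reacting atoms? In the carbodiimide `C[N:5]=[C:3]=[N:6]c1cccc(F)c1`, N5 carries a methyl group and N6 carries a phenyl ring with a fluorine at a meta position. C3, the central carbon of that unit, carries no hydrogen. In the carboxylic acid `C[C:10](=[O:7])[OH:1]`, a methyl group sits on C10, O7 is the carbonyl oxygen, and O1 is the hydroxyl oxygen, with H1 on it.

What stands on the other side? One molecule, `C/[N:5]=[C:3](/[NH:6]c1cccc(F)c1)[O:7][C:10](C)=[O:1]`, which holds every atom of both reactants.

As drawn, from left to right, this step is an addition of a carboxylic acid to a carbodiimide over a ring of six, giving the O-acylisourea.

Which bonds are new on the product side? C3-O7 forms, joining the carbonyl oxygen of the acid to the central carbon of the carbodiimide. N6-H1 forms as well, placing the hydroxyl hydrogen of the acid on the nitrogen that carries the fluorinated ring.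

Which bond is gone? O1-H1 breaks, and H1 stands on nitrogen in the product.

What becomes of the multiple bonds as drawn? On the carbodiimide side, N6-C3 drops to a single bond. On the acid side, C10-O1 rises to a double bond and O7-C10 drops to a single bond, so the two oxygens exchange roles: O1 is the carbonyl oxygen of the product, and O7 is the bridging oxygen between C3 and C10.

Both reaction energies are taken between the separate, relaxed molecules of the two sides, the reactant side's energy being taken off the product side's; the class is one in which two molecules become one; the level is B3LYP-D3(BJ)/def2-SVP in the gas phase, for geometries and harmonic frequencies too; free energies are for ideal gases at 298.15 K, each species at 1 atm. For this step the calculation gives a reaction energy of -20.0 kcal/mol in electronic energy and of -4.5 kcal/mol in free energy: its correction is +15.5 kcal/mol. +13.5 kcal/mol is the entropy term by itself: two freely moving molecules have become one, which trades translation and rotation for vibration; beside the entropy term stands +2.0 kcal/mol of zero-point energy and thermal enthalpy. Over all 22,021 computed steps in which two molecules become one, whatever their class, none larger than 28 non-hydrogen atoms, +18.1 kcal/mol is the median correction, and from +16.1 kcal/mol to +19.7 kcal/mol lie four in five; where no class is known, add 18.1 kcal/mol to the electronic reaction energy and keep a margin of 2.0 kcal/mol. That margin comes from the classes counted, most of them cycloadditions, and does not hold for every class: many steps that join two molecules add only about 15 kcal/mol. Among 49 counted steps of this class the median correction is +15.1 kcal/mol; +14.5 kcal/mol to +16.5 kcal/mol holds four in five; this step's own correction lies inside that range. On a further step of the class the estimate of the reaction energy in free energy is its electronic reaction energy plus 15.1 kcal/mol, give or take 1.4 kcal/mol (how far that range reaches from its median); both margins are on the correction between the two kinds of energy, neither on the level's own error. Worked on this step, the rule by the count of molecules gives -1.9 kcal/mol; computed: -4.5 kcal/mol; 2.6 kcal/mol apart, outside the count's margin of 2.0 kcal/mol. The class's rule on this step: -20.0 kcal/mol plus 15.1 kcal/mol gives -4.9 kcal/mol, 0.4 kcal/mol from the computed -4.5 kcal/mol, inside the class's margin of 1.4 kcal/mol; of the two the class's rule lands nearer.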